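Start with what is on the page. The pentafluoroethyl member is `[CH:3]#[N+:9][CH2-:2].FC(F)(F)C(F)(F)[CH:4]=[CH2:7]>>FC(F)(F)C(F)(F)[C@H:4]1[CH:3]=[N:9][CH2:2][CH2:7]1`, and the cyanomethyl member is `[CH:3]#[N+:9][CH2-:2].N#CC[CH:4]=[CH2:7]>>N#CC[C@H:4]1[CH:3]=[N:9][CH2:2][CH2:7]1`. Both use the same partner for the alkene, `[CH:3]#[N+:9][CH2-:2]`. In each reaction two bonds form, C3-C4 and C2-C7, while C4-C7 drops to a single bond and C3-N9 drops from a triple to a double bond. The product `FC(F)(F)C(F)(F)[C@H]1C=NCC1` has a five-membered ring.

The one thing changed is the group on C4, and C4 is an atom that gains a bond. In one member that group is pentafluoroethyl, with five fluorines on two carbons, joined straight to C4 through a carbon that carries two of them. In the other it is cyanomethyl, with a methylene between C4 and the cyano group. C7 is a plain terminal methylene in both.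

The forecaster reasoned that the cyano group would reach the alkene with only a damped pull across the saturated carbon. The pentafluoroethyl group should pull much harder and should lower the alkene's empty orbital. The forecaster argued that this would make C7 a better acceptor for C2. It judged that the group's size at C4 would cost something, and that the electronic gain would outweigh that cost. It expected the lower barrier for the pentafluoroethyl member, and it guessed a size for the gap.

The level is ωB97M-V/def2-TZVP//B3LYP-D3(BJ)/def2-SVP in the gas phase, the energies are given in electronic energy and a barrier is counted from the separated molecules, unless something else is named. The blind forecast that the pentafluoroethyl member would have the lower barrier holds: the barrier in electronic energy above the separated molecules at ωB97M-V/def2-TZVP//B3LYP-D3(BJ)/def2-SVP in the gas phase for the cyanomethyl member, 5.0 kcal/mol, is higher than that for the pentafluoroethyl member, 2.0 kcal/mol. On the size of the gap, the blind forecast of 2.5 kcal/mol for the gap by which the pentafluoroethyl member would lie below the other, both barriers taken in electronic energy above the separated molecules at ωB97M-V/def2-TZVP//B3LYP-D3(BJ)/def2-SVP in the gas phase, came out 0.5 kcal/mol too small, which counts as a hit. Across the pair, in the calculation, the barrier in electronic energy above the separated molecules at ωB97M-V/def2-TZVP//B3LYP-D3(BJ)/def2-SVP in the gas phase of the pentafluoroethyl member lies 3.0 kcal/mol below that of the cyanomethyl member.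

Now the transition states, one bond at a time. The group sits on C4. The bond to ask about is C3-C4. The optimised structures have C3-C4 at 2.45 Å at the transition state of the pentafluoroethyl member and C3-C4 at 2.42 Å at the transition state of the cyanomethyl member. At the unsubstituted end of the alkene, C2-C7 at the transition state of the cyanomethyl member, 2.40 Å, is shorter than that bond at the transition state of the pentafluoroethyl member, 2.48 Å.

How far has each bond come? Here by bond order is meant the Wiberg bond order in the IAO basis, at B3LYP-D3(BJ)/def2-SVP. C2-C7 and C3-C4 are about equally far along at the transition state of the pentafluoroethyl member, and C2-C7 and C3-C4 are about equally far along at the transition state of the cyanomethyl member. Side by side, the two members are about the same in the share of its change in bond order that C3-C4 has made and the share of its change in bond order that C2-C7 has made, all at the transition state. On the position along the path, the transition state is early in both members.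

Each reaction ends in the ring, and the reaction energy in electronic energy between the separate, relaxed molecules of the two sides at ωB97M-V/def2-TZVP//B3LYP-D3(BJ)/def2-SVP in the gas phase for the cyanomethyl member, -76.2 kcal/mol, is higher than that for the pentafluoroethyl member, -78.1 kcal/mol. A second pair of barriers belongs here: the barrier in electronic energy above the separated molecules at B3LYP-D3(BJ)/def2-SVP in the gas phase for the pentafluoroethyl member, -1.1 kcal/mol, is lower than that for the cyanomethyl member, 2.4 kcal/mol.

Does the C2-C7 distance at the transition state go along with the barrier in this pair?

In this pair the lower barrier in electronic energy above the separated molecules at ωB97M-V/def2-TZVP//B3LYP-D3(BJ)/def2-SVP in the gas phase goes with the longer C2-C7 distance at the transition state.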